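`CC(=O)[CH:7]=[N+:4]=[N-:5].C[C:9]#[C:3]c1ccoc1`

Note to self on this step. C7 carries an acetyl group and one hydrogen and is the carbon end of the diazo unit C7, N4, N5. Across from it, C3 carries a furan ring and C9 a methyl group, with C3 and C9 joined by the triple bond.

As drawn: `CC(=O)[CH:7]=[N+:4]=[N-:5].C[C:9]#[C:3]c1ccoc1>>CC(=O)[C@@H:7]1[N:4]=[N:5][C:9](C)=[C:3]1c1ccoc1`.

The step drawn here, read from left to right, is a 1,3-dipolar cycloaddition of a diazo compound to an alkyne.

C7-C3 forms and N5-C9 forms, and the product ring holds C7, N4, N5, C9 and C3. C7-N4 drops to a single bond, and C3-C9 goes from triple to double as drawn. In the transition state here, the acetyl carbonyl group is s-trans to the reacting C7-N4 double bond.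

Now the forecaster's thinking from the structures alone. The forecaster expected two substituents on the alkyne to raise the barrier above that of a terminal alkyne. The furan ring should twist partly out of conjugation as C3 bent away from linear. The forecaster thought the s-trans form would give up a small electrostatic stabilization. For the energy of reaction, the forecaster reasoned that trading the alkyne pi bond and the weak pi system of the diazo group for two new sigma bonds would release a great deal of energy. It also judged that lost acetyl conjugation, the new ring and an unstable azo unit would pay some of that back.

What follows is electronic energy at ωB97M-V/def2-TZVP on geometries from B3LYP-D3(BJ)/def2-SVP in the gas phase, with each barrier counted from the separated molecules, wherever nothing else is named.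

The calculation arrives at a 21.4 kcal/mol barrier in electronic energy above the separated molecules at ωB97M-V/def2-TZVP//B3LYP-D3(BJ)/def2-SVP in the gas phase.

The blind forecast of 20.0 kcal/mol for the barrier in electronic energy above the separated molecules at ωB97M-V/def2-TZVP//B3LYP-D3(BJ)/def2-SVP in the gas phase was 1.4 kcal/mol too low, which counts as a hit.

Next, the same saddle point in other kinds of energy, one rung at a time. The first rung is a 22.2 kcal/mol barrier in electronic energy with zero-point energy above the separated molecules at ωB97M-V/def2-TZVP//B3LYP-D3(BJ)/def2-SVP in the gas phase.

The enthalpy of activation is the heat needed at constant pressure to bring the starting molecules to the saddle point, with vibrational and other thermal energy included.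

That rung is a 21.8 kcal/mol barrier in enthalpy above the separated molecules at ωB97M-V/def2-TZVP//B3LYP-D3(BJ)/def2-SVP in the gas phase.

The barrier, counted from the separated molecules, moves by 0.4 kcal/mol when enthalpy takes the place of electronic energy at B3LYP-D3(BJ)/def2-SVP in the gas phase: the two values count as about the same.

Free energy is the next rung, and it comes out as a 35.1 kcal/mol barrier in free energy (harmonic, 1 atm) above the separated molecules at ωB97M-V/def2-TZVP//B3LYP-D3(BJ)/def2-SVP in the gas phase.

The low-mode treatment gives a 35.9 kcal/mol barrier in free energy (low modes after Grimme, 1 atm) above the separated molecules at ωB97M-V/def2-TZVP//B3LYP-D3(BJ)/def2-SVP in the gas phase.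

Changing the standard state leads to a 33.2 kcal/mol barrier in free energy (harmonic, 1 M) above the separated molecules at ωB97M-V/def2-TZVP//B3LYP-D3(BJ)/def2-SVP in the gas phase.

With both changes, the value is a 34.0 kcal/mol barrier in free energy (low modes after Grimme, 1 M) above the separated molecules at ωB97M-V/def2-TZVP//B3LYP-D3(BJ)/def2-SVP in the gas phase.

Now the zero of the count. The two partners also form a complex, and that is a second starting point. From it, the calculation has a 27.3 kcal/mol barrier in electronic energy above the complex of the two partners at ωB97M-V/def2-TZVP//B3LYP-D3(BJ)/def2-SVP in the gas phase.

The free-energy count from the same zero stands at a 29.3 kcal/mol barrier in free energy (harmonic, 1 M) above the complex of the two partners at ωB97M-V/def2-TZVP//B3LYP-D3(BJ)/def2-SVP in the gas phase.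

How far apart do the two zeros lie?

Counted from the complex of the two partners the barrier in electronic energy at B3LYP-D3(BJ)/def2-SVP in the gas phase is 8.4 kcal/mol higher than counted from the separated molecules. The depth of the complex is no sharp number here: in a double-zeta basis close partners borrow each other's basis functions, and that lowers both the complex and the transition state by a few kcal/mol against the separated molecules.

Last question: where does the step lead?

The step has a -50.2 kcal/mol reaction energy in electronic energy between the separate, relaxed molecules of the two sides at ωB97M-V/def2-TZVP//B3LYP-D3(BJ)/def2-SVP in the gas phase.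

The blind forecast of -36.0 kcal/mol for the reaction energy in electronic energy between the separate, relaxed molecules of the two sides at ωB97M-V/def2-TZVP//B3LYP-D3(BJ)/def2-SVP in the gas phase was 14.2 kcal/mol too high.

The path has a -44.3 kcal/mol reaction energy in electronic energy between the minima at the two ends of the path at ωB97M-V/def2-TZVP//B3LYP-D3(BJ)/def2-SVP in the gas phase.

The geometry level has a -39.9 kcal/mol reaction energy in electronic energy between the minima at the two ends of the path at B3LYP-D3(BJ)/def2-SVP in the gas phase.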